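`Fc1ccc([N:1]=[N+:5]=[N-:8])cc1.COC[C:9]#[CH:3]`

The bonds to be made are N1-C3 and N8-C9, and they are read off `Fc1ccc([N:1]=[N+:5]=[N-:8])cc1.COC[C:9]#[CH:3]>>COC[c:9]1[n:8][n:5][n:1](-c2ccc(F)cc2)[cH:3]1`. As drawn, from left to right, this step is a 1,3-dipolar cycloaddition of an azide to an alkyne. Two small molecules stand on the left. One is an aryl azide: a benzene ring with fluorine on one carbon and, on the carbon opposite, a chain of three nitrogens. In that chain N1 is bonded to the ring, N5 stands in the middle with the formal positive charge, and N8 stands at the open end with the formal negative charge. The other molecule is an ether with an alkyne at its end: a methoxy group on a methylene, and that methylene on C9, which is triple-bonded to C3. C3 carries a hydrogen. The azide end N1 bonds to C3, and the azide end N8 bonds to C9. The product is a triazole, a five-membered ring with three nitrogens in a row and two carbons. C3-C9 is a triple bond on the left and a ring bond on the right. N1-N5 and N5-N8 are double bonds on the left and also ring bonds on the right. In the product, the fluorophenyl group stands on N1 and the methoxymethyl group on C9, with C3 and its hydrogen between them. As its zero a barrier has the separated molecules; the level is B3LYP-D3(BJ)/def2-SVP throughout, and the kind of energy is electronic; every structure stays as optimised in the gas phase; a solvent model changes the energy alone. In a conductor-like polarizable continuum model of acetonitrile this step's barrier is 14.5 kcal/mol; in the SMD (solvation model based on density) continuum model of acetonitrile it is 13.3 kcal/mol; that makes a shift of -1.2 kcal/mol. Among the steps counted for the class, 465 in all, the shifts centre on a median of -1.1 kcal/mol, with eight of ten inside -1.3 kcal/mol to -0.8 kcal/mol; this step is one of the counted; it lies within that span. When a further step of the class is taken up, the estimate of the barrier in the SMD model of acetonitrile is the value in the conductor-like model of acetonitrile less 1.1 kcal/mol, in most cases within 0.3 kcal/mol, the span's greatest distance from the median; the margin speaks of the shift alone and leaves open whether either model is right. Worked through for this step, 14.5 kcal/mol less 1.1 kcal/mol equals 13.4 kcal/mol, while the SMD model of acetonitrile gives 13.3 kcal/mol; the two lie 0.1 kcal/mol apart, inside the margin; without the 1.1 kcal/mol of the rule the gap is 1.2 kcal/mol.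

How often such an estimate holds was counted on some computed cases of the class; for further cases it may hold less often.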